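How high is the barrier when this nitrile sulfide adds to this alkene, and how much does that number depend on the level of theory?

Let us start with the drawing, because it already tells us a good deal: `c1ccc([C:2]#[N+:7][S-:6])cc1.C/[CH:4]=[CH:5]/C>>C[C@H:4]1[C:2](c2ccccc2)=[N:7][S:6][C@@H:5]1C`. On the left, a phenyl ring sits on C2, the carbon end of the nitrile sulfide. N7 stands next to C2 and carries the formal positive charge, and S6 at the far end carries the formal negative charge. In the alkene, C4 and C5 each bear one methyl group and one hydrogen. Two bonds form, C2-C4 and S6-C5. C4-C5 drops to a single bond, and C2-N7 is drawn triple on the left and double on the right. The product holds a five-membered ring of C2, N7, S6, C5 and C4.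

As drawn, from left to right, this step is a 1,3-dipolar cycloaddition of a nitrile sulfide to an alkene.

The saddle point and the minima on both sides were optimised at B3LYP-D3(BJ)/def2-SVP, and every other level is a single point on those geometries. Now your question divides into three. How high does the saddle point stand? What energy separates the two sides? And what happens to each number when the level changes?

The level is B3LYP-D3(BJ)/def2-SVP in the gas phase, the energies are given in electronic energy and a barrier is counted from the separated molecules, unless something else is named. For the first two questions, the calculation arrives at a barrier that comes to 6.6 kcal/mol above the separated molecules, in electronic energy at B3LYP-D3(BJ)/def2-SVP in the gas phase. Beside it stands a reaction energy of -43.7 kcal/mol between the separate, relaxed molecules of the two sides, in electronic energy at B3LYP-D3(BJ)/def2-SVP in the gas phase.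

Let us change one thing at a time, beginning with the functional, while the basis set stays as it was. That step brings us to a barrier that comes to 6.2 kcal/mol above the separated molecules, in electronic energy at PBE0-D3(BJ)/def2-SVP//B3LYP-D3(BJ)/def2-SVP in the gas phase. The two sides of the reaction are then separated by a reaction energy of -52.8 kcal/mol between the separate, relaxed molecules of the two sides, in electronic energy at PBE0-D3(BJ)/def2-SVP//B3LYP-D3(BJ)/def2-SVP in the gas phase. From B3LYP-D3(BJ)/def2-SVP to PBE0-D3(BJ)/def2-SVP//B3LYP-D3(BJ)/def2-SVP the barrier, counted from the separated molecules, moves by 0.4 kcal/mol: the two values count as about the same; both barriers are in electronic energy in the gas phase.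

The remaining three levels differ from the first in both functional and basis set, so take each one on its own terms. The first of them yields a barrier that comes to 11.0 kcal/mol above the separated molecules, in electronic energy at M06-2X/6-31G(d)//B3LYP-D3(BJ)/def2-SVP in the gas phase, and with it a reaction energy of -49.3 kcal/mol between the separate, relaxed molecules of the two sides, in electronic energy at M06-2X/6-31G(d)//B3LYP-D3(BJ)/def2-SVP in the gas phase. From B3LYP-D3(BJ)/def2-SVP to M06-2X/6-31G(d)//B3LYP-D3(BJ)/def2-SVP the barrier, counted from the separated molecules, rises by 4.4 kcal/mol; both barriers are in electronic energy in the gas phase.

On the same structures, the next level yields a barrier that comes to 12.1 kcal/mol above the separated molecules, in electronic energy at ωB97X-D/6-311+G(d,p)//B3LYP-D3(BJ)/def2-SVP in the gas phase, and with it a reaction energy of -48.7 kcal/mol between the separate, relaxed molecules of the two sides, in electronic energy at ωB97X-D/6-311+G(d,p)//B3LYP-D3(BJ)/def2-SVP in the gas phase. From B3LYP-D3(BJ)/def2-SVP to ωB97X-D/6-311+G(d,p)//B3LYP-D3(BJ)/def2-SVP the barrier, counted from the separated molecules, rises by 5.5 kcal/mol; both barriers are in electronic energy in the gas phase.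

The last level in our list yields a barrier that comes to 11.4 kcal/mol above the separated molecules, in electronic energy at ωB97M-V/def2-TZVP//B3LYP-D3(BJ)/def2-SVP in the gas phase, and with it a reaction energy of -51.7 kcal/mol between the separate, relaxed molecules of the two sides, in electronic energy at ωB97M-V/def2-TZVP//B3LYP-D3(BJ)/def2-SVP in the gas phase. From B3LYP-D3(BJ)/def2-SVP to ωB97M-V/def2-TZVP//B3LYP-D3(BJ)/def2-SVP the barrier, counted from the separated molecules, rises by 4.8 kcal/mol; both barriers are in electronic energy in the gas phase.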